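`Cn1c([C:4](Cc2cccnc2)=[O:6])cc2cc(F)ccc21.[IrH+:3]<-1<-2<-3<-45(<-[NH2:1]CC[N:7]5S(=O)(c5ccc(C)cc5)=O)<-[c]5([c]1(C)[c]4([c-]2(C)[c]35C)C)C`

The organic partner is an indolyl pyridylmethyl ketone, with its carbonyl carbon C4 bound to the indole ring beside the methylated ring nitrogen and to a methylene group leading to a pyridine ring, and it meets an iridium hydride complex: `Cn1c([C:4](Cc2cccnc2)=[O:6])cc2cc(F)ccc21.[IrH+:3]<-1<-2<-3<-45(<-[NH2:1]CC[N:7]5S(=O)(c5ccc(C)cc5)=O)<-[c]5([c]1(C)[c]4([c-]2(C)[c]35C)C)C>>Cn1c([C@@H:4](Cc2cccnc2)[OH:6])cc2cc(F)ccc21.[Ir+:3]<-1<-2<-3<-45([N:7](S(=O)(c6ccc(C)cc6)=O)CC[NH:1]5)<-[c]5(C)[c]1([c-]4([c]3([c]52C)C)C)C`. Energies and coordinates were computed with OrbMol v2 (a neural network potential). A fluorine sits on the benzene ring of the indole, and O6 is the carbonyl oxygen on C4. The change drawn is a transfer of two hydrogens, one from iridium and one from nitrogen, to a carbonyl group. By the drawing, C4-H3 and O6-H1 form while Ir3-H3 and N1-H1 break. At the start Ir3 holds pentamethylcyclopentadienyl and a tosylated ethylenediamine. Ir3 also holds H3, the hydride, while N1 carries H1, the proton; N7 bears the tosyl group, and an ethylene bridge ties it to N1. The charges drawn on the metal and on its ring cancel, and the complex is neutral. The two drawn molecules make up a single complex at the start and at the end. The end drawing gives an alcohol with a defined configuration at C4, and both diamine nitrogens, N1 and N7, remain bonded to Ir3. Just this step of the cycle was calculated.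

The drawing leaves some matters open. How do the aromatic ring on C4 and the ring ligand of the metal sit against each other? Where is the hydride at the saddle point, and what is the proton doing there? Does the end complex lie above or below the start?

In the arrangement computed, the aromatic ring on C4 faces the ring ligand of Ir3. Ir3-H3 is 1.61 Å in the first minimum and 1.95 Å at the transition state, and N1-H1 is 1.02 Å in the first minimum and 1.11 Å at the saddle point. At the saddle point the hydride lies nearer to carbon than to the metal but still bridges both, and the proton is on the move. The angle Ir3-H3-C4 is 151° in the transition structure, and at the saddle point the angle N1-H1-O6 comes to 166°. No length is given for O6-H1 at the saddle point, where the method is less certain. C4-H3 passes from 1.26 Å at the saddle to 1.10 Å in the second minimum, and in the second minimum O6-H1 measures 0.98 Å. On the carbonyl side, follow the bond between C4 and O6 across the three points. O6-C4 is 1.22 Å in the first minimum, 1.32 Å at the saddle point and 1.41 Å in the second minimum. On the metal side, follow the diamine. At the saddle point Ir3-N1 reads 2.10 Å; it is 2.15 Å in the first minimum and 1.98 Å in the second minimum. At the saddle point Ir3-N7 comes to 2.08 Å; it is 2.12 Å in the first minimum and 2.02 Å in the second minimum.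

OrbMol v2 was fitted to ωB97M-V/def2-TZVPD, and a small network taught at that level on similar steps corrected its electronic energies. Now to the energies. Counting starts at the starting minimum, in gas-phase electronic energy. The step climbs over a barrier of 18.2 kcal/mol. Just one starting conformer and arrangement of the partners was followed. The second minimum sits 1.8 kcal/mol above the first, which leaves a return barrier of 16.4 kcal/mol. The electronic energies hold no zero-point energy.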